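Which bonds between the labelled atoms have to be made and broken in `COC(=O)C[C-:7]([CH:4]=[CH2:1])[N+:9](C)=[CH2:5]>>COC(=O)C[C:7]1=[CH:4][CH2:1][CH2:5][N:9]1C`? The step drawn here, read from left to right, is a 1,5-electrocyclisation of a C-vinyl azomethine ylide.

One bond has to be made: C1-C5 forms. None has to be broken outright, and the other three changes are changes of bond order. C7-C4 rises to a double bond. N9-C5 drops to a single bond. C4-C1 drops to a single bond as well.

The reactant is an open chain with two opposite formal charges on neighbouring atoms. C7 carries the negative charge and has three partners: N9, the vinyl group made up of C4 and C1, and a methylene arm that ends in a methyl ester. N9 carries the positive charge and also has three partners: C7, a methyl group and C5, to which it is double-bonded. C5 is a methylene end with two hydrogens. C1 is a methylene end with two hydrogens as well, and C4 between C1 and C7 bears one hydrogen. Read along the backbone, the five atoms C1, C4, C7, N9 and C5 form an unbroken chain with a methylene group at each end.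

The product is neutral and holds a new five-membered ring made up of those five atoms, closed by the new bond between the two methylene ends. C7 now bears the ring double bond to C4 as well as the ester arm, and N9 bears its methyl group as a neutral ring nitrogen.

Electronic energies in the gas phase, barriers from the reactant at its lowest located minimum; both levels on geometries from B3LYP-D3(BJ)/def2-SVP. Between M06-2X/def2-TZVP and ωB97M-V/def2-TZVP this step's barrier moves by -1.9 kcal/mol: from 11.1 kcal/mol to 9.2 kcal/mol. The 93 steps of its class computed alike show -1.6 kcal/mol in the median for that change, eight of ten between -2.4 kcal/mol and -1.4 kcal/mol: this step lies inside that span. The barrier at M06-2X/def2-TZVP with the class's median added came within 0.8 kcal/mol of the barrier at ωB97M-V/def2-TZVP in eight of ten or more of these steps: allow for as much on a next step of the class. For this step too the sum came within the allowance: 9.5 kcal/mol, 0.3 kcal/mol from its barrier at ωB97M-V/def2-TZVP; taken as it is, the barrier at M06-2X/def2-TZVP misses that at ωB97M-V/def2-TZVP by 1.9 kcal/mol; this step is itself among the 93 steps counted.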